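In the reaction `N#Cc1ccc([C:7]([C:2]2=[C:5]([CH3:3])CCC2)=[O:9])cc1>>N#Cc1ccc(/[C:7](=[C:2]2\CCC[C:5]2=[CH2:3])[OH:9])cc1`, the ketone carbon C7 bears the oxygen O9 and a benzene ring with a cyano group para to C7, and its third bond goes to C2 of a five-membered carbon ring. C2 is joined by the ring double bond to C5, and C5 carries the methyl carbon C3, one of whose three hydrogens is named H3. The step drawn here, read from left to right, is a [1,5] sigmatropic shift of hydrogen from a methyl group, cis to the carbonyl group, to the oxygen of an enone or enal, giving a dienol. C2 and C5 each have one further ring neighbour, a methylene group, and a third methylene group links those two. Along the chain H3, C3, C5, C2, C7, O9, each atom is bonded to the next. The step joins the two ends of this chain: H3-C3 breaks and H3-O9 forms. Between them, C3-C5 rises to a double bond, C5-C2 drops to a single bond, C2-C7 rises to a double bond, and C7-O9 drops to a single bond. The product `[CH2:3]=[C:5]1CCC/[C:2]1=[C:7](/[OH:9])c1ccc(C#N)cc1` has both of its carbon-carbon double bonds outside the ring, with C3 now a terminal methylene group on C5 and C7 bearing a hydroxyl group. As drawn, that hydroxyl group stands on the same side of the C2-C7 double bond as C5, and the benzene ring stands on the side of the ring methylene group attached to C2.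

Counted from the reactant at its lowest located minimum: electronic energies, gas phase, geometries from B3LYP-D3(BJ)/def2-SVP throughout. 29.8 kcal/mol at M06-2X/def2-TZVP, 30.6 kcal/mol at ωB97M-V/def2-TZVP: this step's barrier moves by +0.8 kcal/mol between the two. Eight of ten of the 225 steps of its class computed alike show a move between +0.2 kcal/mol and +0.8 kcal/mol, with a median of +0.5 kcal/mol: this step lies at the upper edge of that span. Take what M06-2X/def2-TZVP gives for the barrier of a next step computed alike, add the class's median, and the result estimates the ωB97M-V/def2-TZVP barrier within an allowance of 0.3 kcal/mol: the sum lay that near in eight of ten or more of the steps counted. With no median added, this step's two barriers, 29.8 kcal/mol and 30.6 kcal/mol, are 0.8 kcal/mol apart; the sum with the median is 30.3 kcal/mol, 0.3 kcal/mol the distance left: within the allowance. This step is one of the 225 steps counted.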